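Bonds to make and break in `C[CH:3]=[N+:5]=[N-:7].CO/[CH:9]=[CH:8]/C>>CO[C@H:9]1[C@H:3](C)[N:5]=[N:7][C@@H:8]1C`: C3-C9 and N7-C8 are the two that form. C3-N5 drops to a single bond, and C9-C8 drops to a single bond. Note to self: nothing is cut outright here, and both partners end up in one ring. C3 is the diazo carbon, carrying a methyl group and one hydrogen. C9 is the alkene carbon with the methoxy group, and C8 is the alkene carbon with the methyl group. So the new ring runs C3, N5, N7, C8, C9, five atoms as drawn, with the methoxy group on C9 and a methyl group on each of C3 and C8.

As drawn, from left to right, this step is a 1,3-dipolar cycloaddition of a diazo compound to an alkene.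

Where the structures come from: the saddle point and the minima on both sides were optimised at B3LYP-D3(BJ)/def2-SVP, and at the saddle point the reacting atoms form a ring of five atoms. Every other level in these notes is a single point on those same geometries. Open questions for this one saddle point: how high is the barrier at the level of the optimisation? What does each other level give for the barrier and for the reaction energy? How far, and in which direction, does each barrier shift against the baseline?

Convention for all of this: what follows is electronic energy at B3LYP-D3(BJ)/def2-SVP in the gas phase, with each barrier counted from the separated molecules, wherever nothing else is named.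

Baseline, then: the optimised saddle point comes with a 16.0 kcal/mol barrier in electronic energy above the separated molecules at B3LYP-D3(BJ)/def2-SVP in the gas phase. Between the two sides of the step the calculation has a reaction energy that comes to -31.3 kcal/mol in electronic energy between the separate, relaxed molecules of the two sides at B3LYP-D3(BJ)/def2-SVP in the gas phase.

Now the single points, one functional at a time, and within a functional one basis set at a time. What does the saddle point cost at the first of them? This single point returns a 22.0 kcal/mol barrier in electronic energy above the separated molecules at B3LYP/6-31G(d)//B3LYP-D3(BJ)/def2-SVP in the gas phase. For the two sides of the step it returns a reaction energy that comes to -29.0 kcal/mol in electronic energy between the separate, relaxed molecules of the two sides at B3LYP/6-31G(d)//B3LYP-D3(BJ)/def2-SVP in the gas phase. Going from B3LYP-D3(BJ)/def2-SVP to B3LYP/6-31G(d)//B3LYP-D3(BJ)/def2-SVP, in electronic energy in the gas phase, raises the barrier, counted from the separated molecules, by 6.0 kcal/mol.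

The next single point keeps the basis set of the optimisation and swaps the functional. The saddle point now carries a 15.6 kcal/mol barrier in electronic energy above the separated molecules at PBE0-D3(BJ)/def2-SVP//B3LYP-D3(BJ)/def2-SVP in the gas phase. The two sides of the step come with a reaction energy that comes to -38.8 kcal/mol in electronic energy between the separate, relaxed molecules of the two sides at PBE0-D3(BJ)/def2-SVP//B3LYP-D3(BJ)/def2-SVP in the gas phase. Going from B3LYP-D3(BJ)/def2-SVP to PBE0-D3(BJ)/def2-SVP//B3LYP-D3(BJ)/def2-SVP, in electronic energy in the gas phase, moves the barrier, counted from the separated molecules, by 0.4 kcal/mol: the two values count as about the same.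

Then the functional stays and the basis set changes. On the same structures the saddle point carries a 17.2 kcal/mol barrier in electronic energy above the separated molecules at PBE0-D3(BJ)/def2-TZVP//B3LYP-D3(BJ)/def2-SVP in the gas phase. And the reaction energy? The two sides show a reaction energy that comes to -37.5 kcal/mol in electronic energy between the separate, relaxed molecules of the two sides at PBE0-D3(BJ)/def2-TZVP//B3LYP-D3(BJ)/def2-SVP in the gas phase. Going from B3LYP-D3(BJ)/def2-SVP to PBE0-D3(BJ)/def2-TZVP//B3LYP-D3(BJ)/def2-SVP, in electronic energy in the gas phase, raises the barrier, counted from the separated molecules, by 1.2 kcal/mol.

Remaining: one last single point, where functional and basis set both differ from those of the optimisation. Here the saddle point comes with a 19.1 kcal/mol barrier in electronic energy above the separated molecules at ωB97X-D/6-311+G(d,p)//B3LYP-D3(BJ)/def2-SVP in the gas phase. The two sides of the step show a reaction energy that comes to -38.7 kcal/mol in electronic energy between the separate, relaxed molecules of the two sides at ωB97X-D/6-311+G(d,p)//B3LYP-D3(BJ)/def2-SVP in the gas phase. Going from B3LYP-D3(BJ)/def2-SVP to ωB97X-D/6-311+G(d,p)//B3LYP-D3(BJ)/def2-SVP, in electronic energy in the gas phase, raises the barrier, counted from the separated molecules, by 3.1 kcal/mol.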